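`Cl[C:6]1=[CH:5][CH:2]=[CH:8]C1.O=C[C:7](Br)=[CH2:1]`

Start with what is drawn, and keep your eye on C6. One diene is the five-membered ring `Cl[C:6]1=[CH:5][CH:2]=[CH:8]C1`, with a chlorine on C6, and the other is `C[C:6]1=[CH:5][CH:2]=[CH:8]C1`, with a methyl group on C6. Both meet the same dienophile, `[CH2:1]=[C:7](Br)C=O`, whose C7 bears a bromine and a formyl group. Where does the changed group sit? It sits directly on a reacting atom: C6-C7 forms there, and C8-C1 forms at the far end of the diene.

What would you predict from that alone? The forecaster reasoned that a methyl group on C6 would donate electron density into the diene. It expected that diene to suit a dienophile with an electron-poor C7. A chlorine on C6 should withdraw electron density from the diene, and its lone-pair donation should be too weak to compensate. The forecaster assumed that the methyl group and the chlorine would fill about the same space around the forming bond. The forecaster concluded that the methyl member would have the lower barrier, and it put a figure on the gap between the two.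

For the calculation, the level is ωB97M-V/def2-TZVP//B3LYP-D3(BJ)/def2-SVP in the gas phase and the energies are given in electronic energy, unless something else is named; a barrier is counted from the separated molecules. The blind forecast that the methyl member would have the lower barrier holds: the barrier in electronic energy above the separated molecules at ωB97M-V/def2-TZVP//B3LYP-D3(BJ)/def2-SVP in the gas phase for the methyl member, 9.0 kcal/mol, is lower than that for the chloro member, 11.3 kcal/mol. As to the size of the gap, the blind forecast of 2.0 kcal/mol for the gap by which the methyl member would lie below the other, both barriers taken in electronic energy above the separated molecules at ωB97M-V/def2-TZVP//B3LYP-D3(BJ)/def2-SVP in the gas phase, came out 0.3 kcal/mol too small, which counts as a hit. What does swapping the group on C6 do to the barrier? In the calculation, the barrier in electronic energy above the separated molecules at ωB97M-V/def2-TZVP//B3LYP-D3(BJ)/def2-SVP in the gas phase of the chloro member lies 2.3 kcal/mol above that of the methyl member.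

Now look at each transition state in turn. The group stands on C6. The bond to ask about next is C6-C7, and beside it C8-C1. The bond orders are of Wiberg's kind, in the IAO basis, at B3LYP-D3(BJ)/def2-SVP. How far has each forming bond come in the two members? The two members are about the same in the mean share of their change in bond order that the two forming bonds have made, the share of its change in bond order that C6-C7 has made, the share of its change in bond order that C8-C1 has made and the synchronicity, all at the transition state. And which of the two bonds has come further in each member? C8-C1 is further along than C6-C7 at the transition state of the chloro member, and C8-C1 is further along than C6-C7 at the transition state of the methyl member. Where do the two members stand on the path? The transition state is early in both members.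

Where does each step end? In the computed energies, the reaction energy in electronic energy between the separate, relaxed molecules of the two sides at ωB97M-V/def2-TZVP//B3LYP-D3(BJ)/def2-SVP in the gas phase for the methyl member, -31.6 kcal/mol, and that for the chloro member, -31.8 kcal/mol, are about the same. Take one more look at the two computed barriers: the barrier in electronic energy above the separated molecules at B3LYP-D3(BJ)/def2-SVP in the gas phase for the chloro member, 3.0 kcal/mol, is higher than that for the methyl member, 1.0 kcal/mol.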